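`C[CH:4](C)[C:7](N)(N(N)N)[OH:2]`

C7 in `C[CH:4](C)[C:7](N)(N(N)N)[OH:2]` is a carbon with four single bonds and no hydrogen: one bond goes to the hydroxyl oxygen O2, one to an amino group, one to a nitrogen that itself carries two amino groups, and one to C4. C4 is the central carbon of an isopropyl group: it bears two methyl groups and one hydrogen, and its fourth bond goes to C7. O2 has two neighbours, C7 and the hydroxyl hydrogen H2. The molecule holds four nitrogen atoms: two are bonded directly to C7, and the remaining two sit on one of those. The step as drawn is `C[CH:4](C)[C:7](N)(N(N)N)[OH:2]>>C[CH2:4]C.NN(N)[C:7](N)=[O:2]`. What is called its class here: steps of two public data sets, computed anew, whose bonds form, break and change in order between the same elements and in the same pattern as this one's. One molecule enters and two leave. The bond C4-C7 breaks, which separates the isopropyl group from the carbon bearing the nitrogens. The bond H2-O2 breaks, and in the same step C4-H2 forms. C7-O2 rises to a double bond. H2 thus passes between two atoms, O2 and C4, that are both bonded to C7 in the reactant. At the saddle point C4, C7, O2 and H2 form a ring of four atoms. Neither methyl group and none of the nitrogen atoms takes part in a bond that changes. One product is propane, `C[CH2:4]C`, where C4 now bears two hydrogens beside its two methyl groups. The other is `N[C:7](=[O:2])N(N)N`, where C7 is a carbonyl carbon with three neighbours. Gas phase, electronic energies, barriers from the minimum at the reactant end of the path; the geometries come from B3LYP-D3(BJ)/def2-SVP. +0.8 kcal/mol: by so much this step's barrier moves from B3LYP/def2-SVP, 48.1 kcal/mol, to B3LYP-D3(BJ)/def2-SVP, 48.9 kcal/mol. The 194 steps of its class computed alike show 0.0 kcal/mol in the median for that change, eight of ten between -0.4 kcal/mol and +0.4 kcal/mol: this step lies over the upper end of that span. A small median move, 0.0 kcal/mol: what counts on a next step of this class computed alike is the allowance, 0.4 kcal/mol around the barrier at B3LYP/def2-SVP with the median added: it held in eight of ten or more of these steps. This step's own sum, 48.1 kcal/mol, misses its barrier at B3LYP-D3(BJ)/def2-SVP by 0.8 kcal/mol: more than the allowance; without the median added the miss is 0.8 kcal/mol; this step is one of the 194 steps counted.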